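Notes to self, reading the groups at the reacting atoms straight off the drawing: `C[B:7](C)[CH2:8][C:9](c1ccoc1)=[O:4]>>C[B:7](C)[O:4][C:9](c1ccoc1)=[CH2:8]`. The step drawn here, read from left to right, is a 1,3-shift of boron from carbon to oxygen in an alpha-boryl ketone. On the left, the reactant is a ketone whose carbonyl carbon C9 bears a furan ring, joined through a ring carbon that has one more ring carbon between it and the ring oxygen. The ring is five-membered, with one oxygen atom. C9 is double-bonded to O4 and single-bonded to C8. C8 is a methylene carbon: two hydrogens, one bond to C9, one bond to boron. B7 carries two methyl groups and has three bonds in all, the third being B7-C8. On the right, the product is a boron enolate. Here C9 bears the furan ring, a double bond to C8 and a single bond to O4. C8 is a terminal methylene with no bond to boron. O4 links C9 to B7, and B7 has its two methyl groups plus O4 as its three partners. The new bond on the product side is B7-O4. B7-C8 is gone: boron passes from C8 to O4. C8-C9 rises to a double bond. C9-O4 drops to a single bond. The energies are electronic, in the gas phase; each reaction energy is taken between the reactant and the product, each at its lowest located minimum; the two levels differ in how the energy is computed, not in the structures: the geometries are those of B3LYP-D3(BJ)/def2-SVP. This step's reaction energy reads -18.8 kcal/mol at M06-2X/def2-TZVP and -16.0 kcal/mol at ωB97M-V/def2-TZVP; the shift is +2.8 kcal/mol. Over 68 counted steps of this class, the median shift is +2.8 kcal/mol, with eight of ten between +2.5 kcal/mol and +3.6 kcal/mol; this step, one of those counted, lies inside that span. For a further step of this class, its reaction energy at M06-2X/def2-TZVP plus 2.8 kcal/mol stands for the one at ωB97M-V/def2-TZVP; 0.8 kcal/mol is the margin (how far that span reaches from its median); the margin tells how well the one level can stand in for the other in this class, not how accurate either is. Worked on this step, -18.8 kcal/mol plus 2.8 kcal/mol makes -16.0 kcal/mol: the value at ωB97M-V/def2-TZVP, to the tenth.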